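Question: in `C/[C:3](=[CH:8]\N)[CH:9](N)[CH:2]=O>>C/[C:3]([CH:8](N)[CH:2]=O)=[CH:9]/N`, is the methyl-bearing carbon of the alkene at its most positive at the transition state, of the three places along the path?

Answer: the molecule as drawn is an aldehyde whose formyl group sits on an amino-bearing carbon next to a methyl-substituted alkene with an amino group at its outer end. The formyl group changes its place along this chain of three carbons: C2-C8 forms and C9-C2 breaks. The reacting atoms form a ring of four atoms at the transition state.

Atom by atom, the IAO charge, at B3LYP-D3(BJ)/def2-SVP, in e at the reactant end of the path, then at the transition state, then at the product end: C2 0.24, 0.17, 0.24; C9 -0.04, -0.09, -0.03; C3 -0.08, 0.06, -0.08; C8 -0.04, -0.08, -0.04.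

C3 is the middle carbon of the three-carbon chain, the one with the methyl group, and it is joined to both carbons between which the formyl group passes; at the transition state C3 is more positive than at the reactant end of the path, by 0.14 e, and than at the product end, by 0.14 e.

Once more in the order reactant end of the path, transition state, product end, the bonds that change have these Wiberg orders (IAO basis, at B3LYP-D3(BJ)/def2-SVP): C2-C8 0.01, 0.42, 0.96; C9-C2 0.96, 0.45, 0.02; C9-C3 0.98, 1.17, 1.71; C3-C8 1.74, 1.23, 0.96.

A synchronicity of 1 would mean that the bonds that form or break (C2-C8 and C9-C2) have all gone through the same share of their change in bond order at the transition state; it is 0.88, and the bonds that only change their order are not counted in it.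

C3 is never bonded to the formyl carbon in the drawing, and its two changing bonds are those to the amino-bearing carbons on either side. The Wiberg orders of an atom's own changing bonds, summed at the reactant end of the path, then at the transition state, then at the product end: C3 (C9-C3 and C3-C8): 2.72, 2.40, 2.67, with its lowest value at the transition state.

Where a labelled carbon or hydrogen atom with two or more changing bonds is more positive at the transition state than at either end of the path, the sum of these bonds' orders is lowest at the transition state, by 0.10 or more against both ends, in 84 of every 100 such atoms in the steps computed for this set as this one was, neither lowest nor highest by that much in 15, and highest in 1; C3 belongs to the 84 with the lowest sum at the transition state.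

For the passage of the formyl group from C9 to C8 the calculation gives a barrier of 60.4 kcal/mol in electronic energy above the minimum at the reactant end of the path at ωB97M-V/def2-TZVP//B3LYP-D3(BJ)/def2-SVP in the gas phase.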